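Begin with the groups on the reacting atoms. In the diene `[CH2:7]=[CH:2]/[CH:9]=[CH:1]/C` the terminal carbon C1 bears a methyl group, while the other terminus, C7, is an unsubstituted methylene end. In the second molecule, `[CH2:3]=[CH:6]C(N)=O`, C6 bears the primary amide group and C3 is again a methylene end.

Which bonds must change? C7-C3 forms and C1-C6 forms, so a ring closes. C7-C2, C9-C1 and C3-C6 each drop to a single bond, and C2-C9 rises to a double bond. The product is `C[C@@H]1C=CCC[C@@H]1C(N)=O`, with methyl and amide groups on neighbouring ring carbons. At the transition state the reacting atoms form a ring of six, endo, with the diene s-cis.

How high would the climb be, judged from the structures alone? The forecaster reasoned that the amide group would pull electron density from the alkene. It thought that a primary amide should help the reaction along only weakly. The forecaster assumed that the methyl group on the diene terminus would add some hindrance. For the reaction energy, the forecaster argued that trading two pi bonds for two sigma bonds should release much energy, and it expected the substituents to take a little of that away.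

Now an energy is needed, and with it a convention: unless something else is named, an energy here is an electronic energy at ωB97M-V/def2-TZVP on geometries from B3LYP-D3(BJ)/def2-SVP in the gas phase, and a barrier is counted from the separated molecules.

In that convention the saddle point has a barrier in electronic energy above the separated molecules at ωB97M-V/def2-TZVP//B3LYP-D3(BJ)/def2-SVP in the gas phase that comes to 17.4 kcal/mol. The blind forecast of 22.5 kcal/mol for the barrier in electronic energy above the separated molecules at ωB97M-V/def2-TZVP//B3LYP-D3(BJ)/def2-SVP in the gas phase lies 5.1 kcal/mol over the calculated value.

Next, the far side of the step. The cyclohexene product comes with a reaction energy in electronic energy between the separate, relaxed molecules of the two sides at ωB97M-V/def2-TZVP//B3LYP-D3(BJ)/def2-SVP in the gas phase that comes to -44.5 kcal/mol. On this quantity, the blind forecast of -41.0 kcal/mol for the reaction energy in electronic energy between the separate, relaxed molecules of the two sides at ωB97M-V/def2-TZVP//B3LYP-D3(BJ)/def2-SVP in the gas phase lies 3.5 kcal/mol over the calculated value.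

From where else can the same saddle point be counted? The two partners form a complex, and from it the calculation finds a barrier in electronic energy above the complex of the two partners at ωB97M-V/def2-TZVP//B3LYP-D3(BJ)/def2-SVP in the gas phase that comes to 18.6 kcal/mol.

What do other levels give on the same geometries? Side by side, the barrier in electronic energy above the separated molecules in the gas phase, always with the saddle point and the minima on both sides as optimised at B3LYP-D3(BJ)/def2-SVP, comes to 10.5 kcal/mol at B3LYP-D3(BJ)/def2-SVP, 10.6 kcal/mol at B3LYP-D3(BJ)/6-31G(d), 12.8 kcal/mol at M06-2X/6-31G(d), 11.8 kcal/mol at PBE0-D3(BJ)/def2-TZVP and 17.4 kcal/mol at ωB97M-V/def2-TZVP. Against the geometry's own level, going from B3LYP-D3(BJ)/def2-SVP to M06-2X/6-31G(d)//B3LYP-D3(BJ)/def2-SVP, in electronic energy in the gas phase, raises the barrier, counted from the separated molecules, by 2.3 kcal/mol. Likewise, going from B3LYP-D3(BJ)/def2-SVP to PBE0-D3(BJ)/def2-TZVP//B3LYP-D3(BJ)/def2-SVP, in electronic energy in the gas phase, raises the barrier, counted from the separated molecules, by 1.4 kcal/mol.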